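At the reactant end of the path every bond still stands as drawn on the left of this scheme: `O=C1CC[N+:4](=[CH2:1])[N-:3]1.FC(F)(F)c1ccc([C:7]#[CH:2])cc1>>O=C1CC[N:4]2[CH2:1][C:7](c3ccc(C(F)(F)F)cc3)=[CH:2][N:3]12`. The step drawn here, read from left to right, is a 1,3-dipolar cycloaddition of an azomethine imine to an alkyne. On the left, the azomethine imine is a five-membered ring of a carbonyl carbon, two methylene carbons, N4 and N3. The carbonyl carbon is bonded to N3, which carries the negative formal charge. N4 carries the positive formal charge and a double bond to the methylene end C1. The alkyne has a terminal carbon C2 with its hydrogen and an inner carbon C7 that bears a phenyl ring with a trifluoromethyl group in the para position. At this end C1 and C7 share no bond, and N3 and C2 share none.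

As drawn, C1-C7 forms and N3-C2 forms, C1-N4 drops to a single bond, and C7-C2 goes from a triple to a double bond. The drawn product `O=C1CC[N:4]2[CH2:1][C:7](c3ccc(C(F)(F)F)cc3)=[CH:2][N:3]12` has two five-membered rings that share the bond between its two nitrogen atoms. In it C1 is bonded to N4 and C7, and C2 is bonded to N3 and C7, with the aryl ring still on C7. Two matters stay open for this one step: where the transition state lies on the path, and how the two new bonds keep time with each other.

What follows is electronic energy at B3LYP-D3(BJ)/def2-SVP in the gas phase wherever nothing else is named, with each barrier counted from the complex of the two partners; the bond orders are of Wiberg's kind, in the IAO basis. The atoms to watch are C1 and C7 in one pair, N3 and C2 in the other. In the calculation, once 26% of the stretch of the path in which the bonds change lies behind, the electronic energy at B3LYP-D3(BJ)/def2-SVP in the gas phase has come to 15.1 kcal/mol above the complex of the two partners; C1-C7 measures 2.49 Å (bond order 0.14), N3-C2 measures 2.24 Å (0.20).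

Where on the path does the transition state lie? The transition state comes at 39% of the stretch of the path in which the bonds change. How far have the two forming bonds come at that place? At the transition state the two forming bonds stand, on average, at 30% of their change in bond order; under 40% counts as early and over 60% as late, so it is early; the per cent of the stretch measures something else, the place on the way. The computed saddle point carries a 17.2 kcal/mol barrier at B3LYP-D3(BJ)/def2-SVP in the gas phase, in electronic energy, above the complex of the two partners. Beside it stands an 18.1 kcal/mol barrier at ωB97M-V/def2-TZVP//B3LYP-D3(BJ)/def2-SVP in the gas phase, in electronic energy, above the complex of the two partners.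

How do C1-C7 and N3-C2 relate in time: one after the other, or together? Along the path C1-C7 and N3-C2 change together. The path runs in one stage.

Back at C1-C7 and N3-C2, once 99% of the stretch of the path in which the bonds change lies behind, the electronic energy at B3LYP-D3(BJ)/def2-SVP in the gas phase has come to 33.3 kcal/mol below the complex of the two partners; C1-C7 measures 1.54 Å (bond order 0.97), N3-C2 measures 1.44 Å (1.05). The path goes on beyond the point at 99% of that stretch: the energy there is still 18.2 kcal/mol above the minimum at the product end of the path. The calculation finds a reaction energy of -51.5 kcal/mol at B3LYP-D3(BJ)/def2-SVP in the gas phase, in electronic energy, between the minima at the two ends of the path.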